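The forecaster could see the structures and the bonds that change, and it could see no number from the calculation. Anyone holding the same drawing starts from this step: `O=c1o[cH:7][c:8](C(F)(F)F)[cH:4][cH:6]1.Br[C:2]#[CH:3]>>O=C1O[C@@H:7]2[C:8](C(F)(F)F)=[CH:4][C@H:6]1[CH:3]=[C:2]2Br`. As drawn, from left to right, this step is a Diels-Alder reaction of a 2-pyrone with an alkyne. Partner A is `O=c1[cH:6][cH:4][c:8](C(F)(F)F)[cH:7]o1`, which bears C4, C6, C7 and C8, and partner B is `[CH:3]#[C:2]Br`, which bears C2 and C3.

Read the drawing as a chemist would. The ring of partner A has six atoms, one of them the ring oxygen and one of them the carbonyl carbon. C7 is bonded to the ring oxygen, C6 is bonded to the carbonyl carbon, and C8 carries the trifluoromethyl group. C4 stands between C8 and C6. In partner B, C2 carries the bromine and C3 carries a hydrogen. Two bonds form, C6-C3 and C7-C2. The product has a new ring of six carbons, and the lactone now spans that ring as a bridge between C6 and C7. C3-C2, a triple bond in partner B, is drawn double in the product, and the bromine stays on C2.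

The forecaster reasoned that partner A would have to give up the stabilisation of its ring and bend its lactone into a bridge. It reasoned that both partners were rather electron-poor, with no strong match between them. The forecaster concluded that these things would weigh on the barrier. For the two new bonds it looked at the ends of each partner. The forecaster mistook C6 for the electrophilic end of the diene and C7 for the more nucleophilic end, though in this pyrone C7 is the electrophilic end and C6 the more nucleophilic one. It reasoned that lone-pair donation from the bromine would leave C3 slightly richer and C2 the poorer end. On that mistaken picture of the diene, the best pairing should be C6 with C3. C6-C3 should be the shorter of the two at the transition state, and C7-C2 should be the longer one. The forecaster judged that the transition state should be central, given the barrier and the energy won in forming two sigma bonds.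

Now for the calculation, beginning with the ground rules for its energies: energies are given in electronic energy with zero-point energy at PBE0-D3(BJ)/def2-TZVP//B3LYP-D3(BJ)/def2-SVP in the gas phase, unless something else is named, and a barrier is counted from the complex of the two partners. How high is the climb from the complex? With the saddle point and the minima on both sides kept as optimised at B3LYP-D3(BJ)/def2-SVP, the barrier in electronic energy with zero-point energy above the complex of the two partners in the gas phase comes to 24.9 kcal/mol at B3LYP-D3(BJ)/def2-SVP, 27.1 kcal/mol at B3LYP/6-31G(d), 28.6 kcal/mol at M06-2X/def2-TZVP, 28.0 kcal/mol at ωB97M-V/def2-TZVP and 23.5 kcal/mol at PBE0-D3(BJ)/def2-TZVP. The blind forecast of 26.0 kcal/mol for the barrier in electronic energy with zero-point energy above the complex of the two partners at PBE0-D3(BJ)/def2-TZVP//B3LYP-D3(BJ)/def2-SVP in the gas phase came out 2.5 kcal/mol too high.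

A practical chemist asks about the medium next. Going from the gas phase to the SMD (solvation model based on density) continuum model of toluene at B3LYP-D3(BJ)/def2-SVP, in electronic energy, moves the barrier, counted from the separated molecules, by 0.2 kcal/mol, which counts as about the same. Going from the gas phase to the SMD (solvation model based on density) continuum model of acetonitrile at B3LYP-D3(BJ)/def2-SVP, in electronic energy, moves the barrier, counted from the separated molecules, by 0.3 kcal/mol, which counts as about the same. Across the whole step, the calculation has a reaction energy in electronic energy with zero-point energy between the minima at the two ends of the path at PBE0-D3(BJ)/def2-TZVP//B3LYP-D3(BJ)/def2-SVP in the gas phase that comes to -40.5 kcal/mol.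

Next comes the geometry of the saddle point. The path runs in one stage. For the new bond at C6, the optimised structure has a C6-C3 distance of 2.30 Å at the transition state. The forecast of 2.20 Å for C6-C3 came out 0.10 Å too short, which counts as a hit. Turning to the new bond at C7, the same structure has a C7-C2 distance of 2.21 Å. The forecast of 2.40 Å for C7-C2 came out 0.19 Å too long. Set side by side, C7-C2 at the transition state, 2.21 Å, is shorter than C6-C3, 2.30 Å. The forecast that C6-C3 would be the shorter of the two does not hold. In the finished bicycle the two bonds measure a C6-C3 distance of 1.53 Å at the product end of the path and a C7-C2 distance of 1.52 Å.

How far have the bonds come by the saddle point? By bond order is meant the Wiberg bond order in the IAO basis, by charge the IAO charge, at B3LYP-D3(BJ)/def2-SVP. The two new bonds stand at C6-C3 with a bond order of 0.30 at the transition state and C7-C2 with a bond order of 0.32. Inside the old ring the calculation has C4-C8 with a bond order of 1.39, C6-C4 with a bond order of 1.43 and C8-C7 with a bond order of 1.35. The old triple bond shows C3-C2 with a bond order of 2.45. Put as progress, C6-C3 stands at 31% of its change in bond order, and C7-C2 stands at 33% of its change in bond order. The two forming bonds have made 32% of their change in bond order on average. At the transition state, C7-C2 and C6-C3 are about equally far along, with a synchronicity of 0.96 at the transition state. As for the place of the saddle point on the path, the blind forecast that the transition state would be central does not hold: this is an early transition state.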